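`COc1ccc(-c2ccc(-c3ccc([CH:3]=[O:6])s3)s2)cc1.[IrH+:1]<-1<-2<-3<-45(<-[NH:4](C)CC[O:2]5)<-[c]5(C)[c]1(C)[c]2(C)[c-]3(C)[c]54C`

We begin with what stays put on both sides of the step: the methoxyphenyl group, the thiophene rings, the methyl-bearing carbon ring on iridium, and the ethylene chain joining N4 to O2. On the board we have a methoxyphenyl bithiophene carbaldehyde beside an iridium amino alkoxide hydride: `COc1ccc(-c2ccc(-c3ccc([CH:3]=[O:6])s3)s2)cc1.[IrH+:1]<-1<-2<-3<-45(<-[NH:4](C)CC[O:2]5)<-[c]5(C)[c]1(C)[c]2(C)[c-]3(C)[c]54C>>COc1ccc(-c2ccc(-c3ccc([CH2:3][OH:6])s3)s2)cc1.[Ir+:1]<-1<-2<-3<-45(<-[c-]6(C)[c]1(C)[c]2(C)[c]3(C)[c]46C)[N:4](CC[O:2]5)C`. What happens here is the reduction of a carbonyl group by an iridium hydride and the amine bound beside it. In the starting complex Ir1 carries pentamethylcyclopentadienyl and an amino alkoxide. We note that N4 carries H4 and a methyl group, and that C3 and O6 make up the aldehyde group on the thiophene ring. The neural network potential OrbMol v2 supplied geometries and energies. The whole is neutral, as the charges drawn on the metal and on its ring cancel. At the start and at the end the two drawn molecules form a single complex. As drawn, C3-H1 and O6-H4 form, and Ir1-H1 and N4-H4 break.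

The forecaster was given the structures, the type of step, the method and a remark on the start, but no number. The forecaster took the pentamethylcyclopentadienyl ring and O2 to push density onto iridium, which made H1 strongly hydridic, while coordination to the metal acidified H4 on N4. It pictured a concerted pair passing through a six-membered ring of Ir1, H1, C3, O6, H4 and N4, with the hydride leading and the proton lagging, as O6 already held a hydrogen bond to H4 in the starting complex. It reasoned that donation from the methoxy-bearing aryl group through the thiophenes made C3 less electrophilic than in a simple aldehyde, and that reduction gave up that conjugation, which together pushed the barrier and the reaction energy up a little. It judged the barrier moderate when counted from a hydrogen-bonded minimum, with the methyl group on N4 adding some crowding. The final amido iridium fragment it saw as eased by donation from nitrogen and oxygen, with the alcohol able to hydrogen-bond to it. Weighing the bonds made against the bonds broken, along with the lost carbonyl pi bond, it judged the balance slightly uphill and the hydrogen transfer moderately central.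

Now we put the calculation on the board. OrbMol v2 aims to copy ωB97M-V/def2-TZVPD; a small network trained at this level on similar steps corrected its electronic energies. We turn to the energies. Gas-phase electronic energy is meant, measured from the starting form. We find a barrier of 15.6 kcal/mol. The start is one located arrangement of the partners, in one conformer, which need not be the lowest. The guess of 11.0 kcal/mol for the barrier turned out 4.6 kcal/mol too low. The second minimum sits 1.2 kcal/mol below the first, which leaves a barrier of 16.8 kcal/mol for the way back. The guess for end minus start, 3.0 kcal/mol, came out 4.2 kcal/mol too high. Zero-point energy is left out of the electronic energies, while a hydrogen moves in this step.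

Next we follow the hydrogens. At the saddle point the hydride lies nearer to carbon than to the metal but still bridges both, and the proton is on the move. Ir1-H1 moves from 1.61 Å at the start to 1.95 Å at the transition state. The guess of 1.76 Å for Ir1-H1 at the saddle proved 0.19 Å too short. C3-H1 passes from 1.22 Å at the saddle point to 1.10 Å at the end. For C3-H1 at the saddle the guess stood at 1.52 Å, 0.30 Å too long. At the transition state the angle Ir1-H1-C3 comes to 152°. At the start N4-H4 is 1.02 Å, at the saddle point 1.12 Å. No length is given for O6-H4 at the saddle, where the method is less sure. At the end O6-H4 comes to 0.98 Å. We finish the board with the heavy atoms. O6-C3 moves from 1.21 Å at the start to 1.32 Å at the saddle and to 1.41 Å at the end. At the start Ir1-N4 is 2.16 Å, at the transition state 2.11 Å, at the end 1.97 Å, and at the transition state Ir1-O2 stands at 2.00 Å; it is 2.06 Å at the start and 1.96 Å at the end. The earlier and later steps of the cycle were left out.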